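`CCC[C@H:9]([CH3:7])[O:1][C:3](C)=[O:5]>>CCC[CH:9]=[CH2:7].C[C:3](=[O:1])[OH:5]`

`CN(C)C(=O)[C@H:9]([O:1][C:3](C)=[O:5])[CH3:7]>>C[C:3]([OH:5])=[O:1].CN(C)C(=O)[CH:9]=[CH2:7]`

Taken from left to right as drawn, the one reaction is an ester pyrolysis (syn elimination of an acid from a carboxylic or carbonic ester) and so is the other.

The single change between the two structures is one group on C9: the 2-pentyl member carries a propyl chain there, and the 1-(dimethylcarbamoyl)ethyl member carries a dimethylcarbamoyl group, a carbonyl carbon bearing a dimethylamino nitrogen. On the left-hand side of each reaction stands one molecule, an acetate ester: O1 joins the acetyl carbon C3 to C9, C3 has its double bond to O5, and C9 carries the methyl carbon C7. On the right-hand side stand two molecules, acetic acid and an alkene. For the 2-pentyl member the alkene is a pentene with its double bond at the chain end; for the 1-(dimethylcarbamoyl)ethyl member it is the dimethylamide of acrylic acid. The bond changes are the same in both reactions. The right-hand side has a new bond H7-O5, and C7-C9 rises to a double bond. O1-C3 rises to a double bond, and C3-O5 drops to a single bond. H7-C7 and C9-O1 are gone. The changed group sits directly on C9, an atom whose bonds change, on both sides: on the left-hand side C9 also holds O1, and on the right-hand side C9 is one carbon of the new double bond.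

The four numbers rest on the structures optimised in the gas phase; lower means more negative or less positive, and a lower member is named only where the two differ by more than 1.0 kcal/mol; the level B3LYP-D3(BJ)/def2-SVP and electronic energy are common to the four reaction energies; one definition serves both members: right-hand side less left-hand side, taken between the separate, relaxed molecules of the two sides.

The 2-pentyl member has a reaction energy of 23.7 kcal/mol in the gas phase, the 1-(dimethylcarbamoyl)ethyl member one of 21.1 kcal/mol; the two differ by 2.6 kcal/mol, with the 1-(dimethylcarbamoyl)ethyl member the lower.

In a conductor-like polarizable continuum model of acetonitrile the reaction energy of the 2-pentyl member is 21.0 kcal/mol and that of the 1-(dimethylcarbamoyl)ethyl member 17.6 kcal/mol: a difference of 3.4 kcal/mol, and the 1-(dimethylcarbamoyl)ethyl member lies lower.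

The 1-(dimethylcarbamoyl)ethyl member's reaction energy less the 2-pentyl member's equals the energy of an exchange on paper, in which the 1-(dimethylcarbamoyl)ethyl member's reaction runs forwards and the 2-pentyl member's backwards.

As the medium changes, the 2-pentyl member's reaction energy shifts by -2.7 kcal/mol, the 1-(dimethylcarbamoyl)ethyl member's by -3.5 kcal/mol; the difference reads -2.6 kcal/mol in the gas phase and -3.4 kcal/mol in the conductor-like model of acetonitrile and so changes by 0.8 kcal/mol.

For 156 pairs from 168 reactions of the class, by size, reaction energies shift by 2.9 kcal/mol in the median and differences change by 0.3 kcal/mol; eight in ten differences change by no more than 0.6 kcal/mol; 87 pairs can be ranked in the gas phase, and in the conductor-like model of acetonitrile the ranking is unchanged in 75, reversed in none and lost, as too close, in 12; this pair is part of that count.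

If the pair is a new one of this class, carry the difference in the gas phase over unchanged; eight times out of ten the difference in the conductor-like model of acetonitrile lies within 0.6 kcal/mol of that; the lower member stays the lower in 75 of 87 pairs that can be ranked; the 0.3 kcal/mol of a difference compares with 2.9 kcal/mol for a reaction energy on its own: at least double; whether the continuum model is right in itself, these counts do not say.

For this pair the rule is off by 0.8 kcal/mol, a miss outside the 0.6 kcal/mol that covers eight pairs in ten; and the 1-(dimethylcarbamoyl)ethyl member keeps the lower reaction energy from the gas phase to the conductor-like model of acetonitrile.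

How often such an estimate holds was counted on some computed cases of the class; for further cases it may hold less often.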